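I start with the drawing. `C[C:1]([O:8][C@H:4](c1cccc(Cl)c1)[CH:5]=[CH2:9])=[CH2:7]>>C[C:1](=[O:8])[CH2:7][CH2:9]/[CH:5]=[CH:4]\c1cccc(Cl)c1`

C1 carries a methyl group. It is double-bonded to C7, a methylene end, and single-bonded to O8. O8 leads on to C4. C4 bears a chlorophenyl group and a hydrogen, and it is joined to C5. C5 is double-bonded to C9, the other methylene end. So the chain runs C7, C1, O8, C4, C5, C9, and its two ends are both methylene carbons.

Now I compare the two sides. C7-C9 forms. O8-C4 breaks. C1-O8 rises to a double bond. C7-C1 drops to a single bond. C4-C5 rises to a double bond. C5-C9 drops to a single bond. C1 still holds its methyl group in the product, and C4 still holds the chlorophenyl group.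

The step drawn here, read from left to right, is a Claisen-type [3,3]-sigmatropic rearrangement of an allyl vinyl or allyl aryl ether, sulfide or amine.

I fix the structures next. The saddle point and the minima on both sides were optimised at B3LYP-D3(BJ)/def2-SVP in the gas phase. At that saddle point the reacting atoms form a ring of six atoms, in the chair shape.

I have three questions. How high is the barrier at that level? What is the reaction energy? How far do these numbers differ at other levels, with those structures kept?

Energies are given in electronic energy at B3LYP-D3(BJ)/def2-SVP in the gas phase and a barrier is counted from the reactant at its lowest located minimum, unless something else is named.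

I begin at the level of the structures. The calculation gives a barrier of 25.5 kcal/mol above the reactant at its lowest located minimum, in electronic energy at B3LYP-D3(BJ)/def2-SVP in the gas phase. For the whole step it has a -22.0 kcal/mol reaction energy between the reactant and the product, each at its lowest located minimum, in electronic energy at B3LYP-D3(BJ)/def2-SVP in the gas phase.

I take a single point on those structures next. This single point yields a barrier of 32.7 kcal/mol above the reactant at its lowest located minimum, in electronic energy at M06-2X/def2-TZVP//B3LYP-D3(BJ)/def2-SVP in the gas phase. The reaction comes out with a -18.7 kcal/mol reaction energy between the reactant and the product, each at its lowest located minimum, in electronic energy at M06-2X/def2-TZVP//B3LYP-D3(BJ)/def2-SVP in the gas phase. Going from B3LYP-D3(BJ)/def2-SVP to M06-2X/def2-TZVP//B3LYP-D3(BJ)/def2-SVP, in electronic energy in the gas phase, raises the barrier, counted from the reactant at its lowest located minimum, by 7.2 kcal/mol.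

I move on to a second single point on those structures. Here I get a barrier of 27.8 kcal/mol above the reactant at its lowest located minimum, in electronic energy at PBE0-D3(BJ)/def2-TZVP//B3LYP-D3(BJ)/def2-SVP in the gas phase. The step as a whole carries a -22.4 kcal/mol reaction energy between the reactant and the product, each at its lowest located minimum, in electronic energy at PBE0-D3(BJ)/def2-TZVP//B3LYP-D3(BJ)/def2-SVP in the gas phase. Going from B3LYP-D3(BJ)/def2-SVP to PBE0-D3(BJ)/def2-TZVP//B3LYP-D3(BJ)/def2-SVP, in electronic energy in the gas phase, raises the barrier, counted from the reactant at its lowest located minimum, by 2.3 kcal/mol.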